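`CC(C)/[CH:6]=[S+:7]/[O-:8].C[C:2](C(F)(F)F)=[CH2:4]>>CC(C)[C@H:6]1[S:7][O:8][CH2:4][C@@:2]1(C)C(F)(F)F`

`CC(C)/[CH:6]=[S+:7]/[O-:8].C[C:2](C1CC1)=[CH2:4]>>CC(C)[C@H:6]1[S:7][O:8][CH2:4][C@@:2]1(C)C1CC1`

The two reactions drawn here belong to one class: read from left to right, each is a 1,3-dipolar cycloaddition of a sulfine (a thiocarbonyl oxide) to an alkene.

One group separates the two reactions: C2 of the alkene carries a trifluoromethyl group in the trifluoromethyl member and a cyclopropyl group in the cyclopropyl member, the cyclopropyl group being joined through one carbon of its three-membered ring. Every other atom of the drawings is common to both. The sulfine is the chain C6, S7, O8, with a formal positive charge on S7 and a formal negative charge on O8; C6 bears an isopropyl group and one hydrogen. The alkene has its double bond between C2 and C4: C4 is a methylene end, and C2 bears a methyl group beside the varied group. Two new bonds form, C6-C2 and O8-C4, and no bond breaks in the drawing. C6-S7 drops to a single bond, and C2-C4 drops to a single bond. The varied group stands directly on C2, an atom of the new C6-C2 bond. Each product is a saturated five-membered ring running C6, S7, O8, C4, C2, with neither formal charge remaining. In it, C6 bears the isopropyl group and C2 bears the methyl group and the varied group, and both C6 and C2 are stereocentres.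

The kind of energy and the medium stay the same throughout: electronic energy, in the gas phase; which barrier is the lower is said only for gaps over 1.0 kcal/mol; both members' barriers are counted from the separated molecules; the energies at both levels rest on the geometries optimised at B3LYP-D3(BJ)/def2-SVP.

At M06-2X/def2-TZVP the barrier is 20.7 kcal/mol for the trifluoromethyl member and 22.8 kcal/mol for the cyclopropyl member; the trifluoromethyl member's is the lower by 2.1 kcal/mol.

At ωB97M-V/def2-TZVP the calculation gives 21.0 kcal/mol for the trifluoromethyl member and 23.3 kcal/mol for the cyclopropyl member; between the two lies a gap of 2.3 kcal/mol, the trifluoromethyl member being the lower.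

The change from M06-2X/def2-TZVP to ωB97M-V/def2-TZVP moves the trifluoromethyl member's barrier by +0.3 kcal/mol and the cyclopropyl member's by +0.5 kcal/mol; taken as the cyclopropyl member's barrier less the trifluoromethyl member's, the gap is +2.1 kcal/mol at M06-2X/def2-TZVP and +2.3 kcal/mol at ωB97M-V/def2-TZVP, a move of 0.2 kcal/mol.

Across 481 counted pairs of 378 reactions in this class, the same change of level moves a barrier by 0.3 kcal/mol in the median and a pair's gap by 0.2 kcal/mol, sizes without sign; eight of ten gaps move by 0.4 kcal/mol or less; among the 337 pairs with a called gap at M06-2X/def2-TZVP the order is the same at ωB97M-V/def2-TZVP for 320, the other way round for none and too close to call for 17; this pair is among those counted.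

With a further pair of the class in view, what the gap is at M06-2X/def2-TZVP serves as the estimate at ωB97M-V/def2-TZVP, and 0.4 kcal/mol is what eight of ten keep within; against a gap's 0.2 kcal/mol, a barrier's own median move is 0.3 kcal/mol: more, but not twice as much; how true either level is lies outside these numbers.

Here the gap moves by 0.2 kcal/mol and so lies within the 0.4 kcal/mol that eight of ten keep; the order of the two holds, with the trifluoromethyl member the lower at M06-2X/def2-TZVP as at ωB97M-V/def2-TZVP.

How often such an estimate holds was counted on some computed cases of the class; for further cases it may hold less often.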